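`O=[C:6]=[CH:8]Br.COc1ccccc1[CH:1]=[O:4]>>COc1ccccc1[C@@H:1]1[C@@H:8](Br)[C:6](=O)[O:4]1`

`O=[C:6]=[CH:8]Br.FC(F)(F)c1cccc([CH:1]=[O:4])c1>>O=[C:6]1[C@H:8](Br)[C@@H:1](c2cccc(C(F)(F)F)c2)[O:4]1`

Each of the two reactions drawn here, read from left to right, is a [2+2] cycloaddition of a ketene with a carbonyl compound to a beta-lactone.

One change separates the two structures: the aryl group on C1. In the 2-methoxyphenyl member a methoxy group stands on the ring carbon next to the one bonded to C1; in the 3-(trifluoromethyl)phenyl member a trifluoromethyl group stands on the ring with one ring carbon between it and the carbon bonded to C1. Note to self: the ring is attached straight to C1, a reacting atom, while each of these two groups is off the reacting atoms, out on the ring. Everything else is common to both members. The ketene is bromoketene: C6 is its central carbon, doubly bonded to its own oxygen and to C8, and C8 carries bromine and one hydrogen. The other molecule is an aromatic aldehyde, with C1 as the aldehyde carbon and O4 as the aldehyde oxygen. Two bonds form, C8-C1 and C6-O4. C8-C6 drops to a single bond. C1-O4 drops to a single bond. Each product holds a four-membered ring. Its ring atoms are C1, C8, C6 and O4, with C6 still carrying its carbonyl oxygen outside the ring. C8 now holds bromine and hydrogen, and C1 holds hydrogen and the aryl group; both are stereocentres as drawn.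

Gaps of 1.0 kcal/mol or less are left uncalled; the zero of both barriers is the separated molecules; one set of geometries, from B3LYP-D3(BJ)/def2-SVP, serves both levels; the kind of energy and the medium stay the same throughout: electronic energy, in the gas phase.

At B3LYP-D3(BJ)/def2-SVP, the 2-methoxyphenyl member has a barrier of 8.0 kcal/mol and the 3-(trifluoromethyl)phenyl member one of 11.5 kcal/mol; between the two lies a gap of 3.5 kcal/mol, the 2-methoxyphenyl member being the lower.

The 2-methoxyphenyl member's barrier stands at 10.4 kcal/mol and the 3-(trifluoromethyl)phenyl member's at 14.0 kcal/mol at B3LYP-D3(BJ)/def2-TZVP; the 2-methoxyphenyl member's is the lower by 3.6 kcal/mol.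

The 2-methoxyphenyl member's barrier moves by +2.4 kcal/mol from B3LYP-D3(BJ)/def2-SVP to B3LYP-D3(BJ)/def2-TZVP, the 3-(trifluoromethyl)phenyl member's by +2.5 kcal/mol: the gap (the 3-(trifluoromethyl)phenyl member's barrier less the 2-methoxyphenyl member's) goes from +3.5 kcal/mol to +3.6 kcal/mol and so moves by 0.1 kcal/mol.

Among 461 counted pairs that 357 reactions of the class form, by size, the median move is 2.8 kcal/mol for a barrier and 0.4 kcal/mol for a gap, and eight gaps of ten move by 0.8 kcal/mol or less; counted over the 338 pairs whose gap is called at B3LYP-D3(BJ)/def2-SVP: the same order at B3LYP-D3(BJ)/def2-TZVP in 323, the other order in none, too close to call in 15; this pair is one of those counted.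

Should a further pair of this class come up, the gap at B3LYP-D3(BJ)/def2-SVP stands for the gap at B3LYP-D3(BJ)/def2-TZVP, give or take 0.8 kcal/mol in eight cases of ten; a barrier by itself moves by 2.8 kcal/mol in the median, at least twice as far as a gap (0.4 kcal/mol); these numbers are on the change of level alone, not on how true either level is.

The gap of this pair moves by 0.1 kcal/mol, which lies within the 0.8 kcal/mol of eight in ten; and the order stands: the lower barrier is the 2-methoxyphenyl member's at B3LYP-D3(BJ)/def2-SVP and at B3LYP-D3(BJ)/def2-TZVP.

How often such an estimate holds was counted on some computed cases of the class; for further cases it may hold less often.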